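Student: In this four-membered ring, which atom changes its charge most on the way to the transition state: is it the ring carbon that bears the imine nitrogen?

Tutor: Here is the reaction as drawn: `[H]/N=[C:3]1\[O:6][CH2:9][C@@H:4]1N>>[O:6]=[CH2:9].N=[C:3]=[CH:4]N`. The reactant is a ring of one oxygen and three carbons, with an imino group on the carbon beside the oxygen and an amino group on the neighbouring carbon. Two ring bonds break, C4-C9 and O6-C3, and the ring falls apart into formaldehyde and an amino-substituted ketenimine. For the formaldehyde and the ketenimine, at the product end of the path the product molecules lie side by side in one complex.

In e, and in the order reactant end of the path, transition state, product end, the labelled atoms bear these IAO charges, at B3LYP-D3(BJ)/def2-SVP: C4 -0.04, -0.11, -0.15; C3 0.32, 0.22, 0.13; O6 -0.38, -0.35, -0.35; C9 -0.04, 0.00, 0.15.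

C3 is the ring carbon between the oxygen and the amino-bearing carbon, the one with the exocyclic imine nitrogen on it, and on the way to the transition state C3 has become more negative by 0.10 e: the largest such shift among the labelled atoms. About half of the shift in charge on the labelled atoms is done by the transition state.

The Wiberg bond orders (IAO basis, at B3LYP-D3(BJ)/def2-SVP) of the bonds that change, again at the reactant end of the path, the transition state and the product end: C4-C9 0.97, 0.23, 0.00; O6-C3 1.02, 0.46, 0.01; C4-C3 0.93, 1.39, 1.75; C9-O6 0.92, 1.47, 1.99.

C4-C9 joins the amino-bearing carbon to the ring methylene group, while O6-C3 joins the ring oxygen to the imine carbon; at the transition state C4-C9, which breaks, has gone through 76% of its change in bond order, the most among the bonds that form or break, and O6-C3, which breaks, through 55%, the least. The transition state has a single imaginary frequency of 516i cm-1; of the stretching of the two breaking bonds in that mode O6-C3 makes up the largest share, 94%. Two of the changing bonds end at the imine carbon C3, the one to the ring oxygen and the one to the amino-bearing carbon. Added up over the changing bonds that end at one atom, the Wiberg orders at the reactant end of the path, at the transition state and at the product end come to: C3 (O6-C3 and C4-C3): 1.95, 1.85, 1.76, at the transition state neither lowest nor highest by as much as 0.10.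

For the opening of the ring at these two bonds the calculation gives a barrier of 65.2 kcal/mol in electronic energy above the minimum at the reactant end of the path at ωB97M-V/def2-TZVP//B3LYP-D3(BJ)/def2-SVP in the gas phase.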